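`C#C[CH2:6][NH:3][CH:8]=O`

Bonds to make, bonds to break: you find them through the atom labels C6, N3 and C8 in this reaction, `C#C[CH2:6][NH:3][CH:8]=O>>[H]/[N:3]=[CH:6]/C#C.O=[CH2:8]`; H6 is a hydrogen that starts on C6. This step is classed by the bonds that change in it: a carbon-hydrogen bond forms, a carbon-hydrogen bond breaks, a carbon-nitrogen bond breaks and a carbon-nitrogen single bond becomes a double bond; the other members are steps that start from one molecule, taken from two public data sets and computed anew, that share this pattern. The class takes in which changing bonds share an atom and leaves out all else in a structure; in size the members go up to 10 non-hydrogen atoms.

What is the starting molecule? It is `C#C[CH2:6][NH:3][CH:8]=O`, a formamide. C8 is the formyl carbon, with its double bond to oxygen and a hydrogen of its own, and N3 joins it to C6. What sits on N3? One hydrogen, beside C8 and C6. And on C6? This is a methylene carbon, carrying H6, a second hydrogen and an ethynyl group, whose triple bond ends in a terminal carbon with one hydrogen on it.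

Where does H6 have to end up? On C8: C8-H6 forms and C6-H6 breaks. What about the nitrogen? C8-N3 breaks and N3-C6 rises to a double bond. Which atoms make up the ring at the saddle point? H6, C6, N3 and C8 form a ring of four atoms there. What comes out? Two molecules: `[H]/[N:3]=[CH:6]/C#C`, an imine with C6 and N3 joined by the new double bond, and `O=[CH2:8]`, formaldehyde, with C8 now bearing the former H6.

In this class one molecule passes through the saddle point; level, geometries and harmonic frequencies: B3LYP-D3(BJ)/def2-SVP, gas phase; both barriers count from the minimum at the reactant end of the path. The zero-point energy is the vibrational energy left at absolute zero; the saddle point's share less the starting point's is added to the electronic barrier. The electronic barrier of this step, 89.2 kcal/mol, becomes 84.7 kcal/mol with zero-point energy: the correction amounts to -4.5 kcal/mol. Over 83 counted steps of the class: a median correction of -4.1 kcal/mol, -5.1 kcal/mol to -3.6 kcal/mol for four in five; this step's correction lies inside that range. On a further step of the class take 4.1 kcal/mol off the electronic barrier and keep a margin of 1.0 kcal/mol: that held in at least four of five counted steps. Applied here the rule yields 85.1 kcal/mol, the calculation 84.7 kcal/mol; that leaves 0.4 kcal/mol, which is inside the margin.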